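`COC(=O)n1[cH:6][cH:1][cH:7][cH:2]1.COC(=O)[CH:9]=[O:5]`

Notes to self: one saddle point, several barriers. Start with the drawing. The pyrrole ring carries a methoxycarbonyl group on its nitrogen. C6 and C2 are both bonded directly to that nitrogen, and C1 and C7 are the ring's other two carbons. The partner is small: C9 bears one hydrogen, a second methoxycarbonyl group and the double bond to O5, and O5 has no other neighbour. The reaction as drawn: `COC(=O)n1[cH:6][cH:1][cH:7][cH:2]1.COC(=O)[CH:9]=[O:5]>>COC(=O)N1[C@H:6]2[CH:1]=[CH:7][C@@H:2]1[O:5][C@H:9]2C(=O)OC`

The step drawn here, read from left to right, is a hetero-Diels-Alder reaction of a diene with a heterodienophile.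

Comparing the two sides: C6-C9 forms and C2-O5 forms. C9-O5 drops to a single bond, C1-C7 rises to a double bond, and C6-C1 and C7-C2 drop to single bonds. The nitrogen stays bonded to C6 and C2. At the transition state the reacting atoms form a ring of six atoms, and this saddle point is exo, with the carbonyl of the ester group on C9 s-cis to the reacting C9-O5 double bond.

Now the open questions. How high does this saddle point stand? How does that number move with the level of theory, and with the medium? Where does the step end?

A convention before any energy: what follows is electronic energy at ωB97M-V/def2-TZVP on geometries from B3LYP-D3(BJ)/def2-SVP in the gas phase, with each barrier counted from the separated molecules, wherever nothing else is named. For this saddle point the calculation gives a 19.0 kcal/mol barrier above the separated molecules, in electronic energy at ωB97M-V/def2-TZVP//B3LYP-D3(BJ)/def2-SVP in the gas phase.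

Next, what do other levels make of the same structures? On the geometries optimised at B3LYP-D3(BJ)/def2-SVP, the saddle point's and those of the minima on both sides, the barrier in electronic energy above the separated molecules in the gas phase comes to 17.3 kcal/mol at B3LYP-D3(BJ)/def2-SVP, 22.4 kcal/mol at B3LYP-D3(BJ)/def2-TZVP, 19.0 kcal/mol at M06-2X/6-311+G(d,p) and 19.0 kcal/mol at ωB97M-V/def2-TZVP.

Two of those values can also be read as shifts from the level of the geometries. With B3LYP-D3(BJ)/def2-SVP as the reference, B3LYP-D3(BJ)/def2-TZVP//B3LYP-D3(BJ)/def2-SVP gives a barrier, counted from the separated molecules, that is 5.1 kcal/mol higher, in electronic energy in the gas phase. Likewise, with B3LYP-D3(BJ)/def2-SVP as the reference, M06-2X/6-311+G(d,p)//B3LYP-D3(BJ)/def2-SVP gives a barrier, counted from the separated molecules, that is 1.7 kcal/mol higher, in electronic energy in the gas phase.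

Now the medium, for the same saddle point. Acetonitrile comes first: the barrier, counted from the separated molecules, moves by 0.3 kcal/mol on the way from the gas phase into a conductor-like polarizable continuum model of acetonitrile, at B3LYP-D3(BJ)/def2-SVP, in electronic energy: the two values count as about the same. The same solvent again: the barrier, counted from the separated molecules, moves by 1.0 kcal/mol on the way from the gas phase into the SMD (solvation model based on density) continuum model of acetonitrile, at B3LYP-D3(BJ)/def2-SVP, in electronic energy: the two values count as about the same. Then toluene: the barrier, counted from the separated molecules, moves by 0.3 kcal/mol on the way from the gas phase into a conductor-like polarizable continuum model of toluene, at B3LYP-D3(BJ)/def2-SVP, in electronic energy: the two values count as about the same. The same solvent once more: the barrier, counted from the separated molecules, rises by 1.4 kcal/mol on the way from the gas phase into the SMD (solvation model based on density) continuum model of toluene, at B3LYP-D3(BJ)/def2-SVP, in electronic energy.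

Last question: where does the step lead?

The step ends with a reaction energy of 9.5 kcal/mol between the minima at the two ends of the path, in electronic energy at ωB97M-V/def2-TZVP//B3LYP-D3(BJ)/def2-SVP in the gas phase.

The calculation also has a reaction energy of 16.6 kcal/mol between the minima at the two ends of the path, in electronic energy at B3LYP-D3(BJ)/def2-SVP in the gas phase.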